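Let us begin with what the forecaster had on its desk. It could see two structures, the bonds that change, the level, the medium and the question being asked. It could see none of the calculation's numbers, and you should keep that in mind as we go. Which molecules are we talking about? Partner A is `O=[C:3]=[CH:1]F`, which bears C1 and C3, and partner B is `COC(=O)OC[CH:7]=[O:2]`, which bears O2 and C7.

Now read the drawing with me. C1 carries the fluorine and is double-bonded to C3, and C3 in turn carries a doubly bonded oxygen. C7 is the aldehyde carbon, double-bonded to O2, and a methylene group links it to the carbonate group. What has to happen? C1-C7 forms and C3-O2 forms. C1-C3 drops to a single bond, and C7-O2 drops to a single bond. The product as drawn holds a four-membered lactone ring.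

How did the forecaster get from this drawing to a picture of the reaction? The forecaster reasoned that a closure with no catalyst or acid would pay for geometric reorganisation and lost pi bonding before the new bonds return the energy. That payment should appear as the barrier above the encounter complex. The forecaster expected the fluorine to help a little, and it expected the carbonate group to act mainly as a spectator. The forecaster pictured the aldehyde oxygen as the nucleophile and the central ketene carbon as the electrophile. The C3-O2 contact should then be short already at the transition state, and the C1-C7 contact should still be long. The forecaster expected overall progress to be balanced between reactant and product, which would make the transition state central.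

Now you can open the calculation. The path has a single stage. Take the saddle point, and look at the carbon-carbon contact there: the optimised structure has a C1-C7 distance of 2.27 Å at the transition state. The forecast of 2.30 Å for C1-C7 was 0.03 Å too long, which counts as a hit. Turn to the contact at the oxygen, where the geometry shows a C3-O2 distance of 1.95 Å. The forecast of 1.85 Å for C3-O2 was 0.10 Å too short, which counts as a hit. For scale, the finished ring has a C1-C7 distance of 1.54 Å at the product end of the path and a C3-O2 distance of 1.38 Å.

How far along is the saddle point, then? You need a yardstick for that, and here the charges are IAO charges and the bond orders are of Wiberg's kind, in the IAO basis, at B3LYP-D3(BJ)/def2-SVP. The bond order of C1-C7 at the transition state, 0.27, and that of C3-O2, 0.30, are about the same. In the same structure, the other two changing bonds carry a C1-C3 bond order of 1.35 at the transition state and a C7-O2 bond order of 1.50. C1-C7 has covered 28% of the way to its product bond order, and C3-O2 has covered 29% of the way to its product bond order. The two forming bonds have made 29% of their change in bond order on average. The blind forecast that the transition state would be central does not hold: the transition state is early.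

What about charge passing between the two molecules? Partner A has given up 0.05 e of charge at the transition state, and partner B has taken up 0.05 e of charge at the transition state.

We can turn to energies now, and first you need the convention. Unless something else is named, an energy here is an electronic energy at ωB97M-V/def2-TZVP on geometries from B3LYP-D3(BJ)/def2-SVP in the gas phase, and a barrier is counted from the complex of the two partners. A first estimate of the climb is a barrier in electronic energy above the complex of the two partners at B3LYP-D3(BJ)/def2-SVP in the gas phase that comes to 17.6 kcal/mol. What does it cost to bend each molecule into its saddle-point shape? The electronic distortion energy of partner A at B3LYP-D3(BJ)/def2-SVP in the gas phase, 15.8 kcal/mol, is larger than that of partner B, 5.5 kcal/mol. Against those costs the calculation sets an electronic interaction energy of -11.6 kcal/mol between the two distorted partners at the transition state at B3LYP-D3(BJ)/def2-SVP in the gas phase. The 15.8 kcal/mol of electronic energy to distort partner A, the 5.5 kcal/mol of electronic energy to distort partner B and the electronic interaction energy of -11.6 kcal/mol between them add up to the barrier of 9.7 kcal/mol in electronic energy above the separated molecules at B3LYP-D3(BJ)/def2-SVP in the gas phase. Keep basis-set superposition in mind: with a double-zeta basis, partners that sit close use each other's basis functions, so the complex and the saddle point both come out a few kcal/mol too low relative to the separated molecules.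

What does a surrounding medium do? Here are two continuum checks. Going from the gas phase to a conductor-like polarizable continuum model of acetonitrile at B3LYP-D3(BJ)/def2-SVP, in electronic energy, raises the barrier, counted from the separated molecules, by 1.5 kcal/mol. Going from the gas phase to a conductor-like polarizable continuum model of toluene at B3LYP-D3(BJ)/def2-SVP, in electronic energy, moves the barrier, counted from the separated molecules, by 0.9 kcal/mol, which counts as about the same.

And where does the path end? The two minima are separated by a reaction energy of -39.2 kcal/mol in electronic energy between the minima at the two ends of the path at ωB97M-V/def2-TZVP//B3LYP-D3(BJ)/def2-SVP in the gas phase.

That leaves the climb from the complex under our convention. How high is it? The calculation gives a barrier in electronic energy above the complex of the two partners at ωB97M-V/def2-TZVP//B3LYP-D3(BJ)/def2-SVP in the gas phase that comes to 19.3 kcal/mol. The blind forecast of 28.0 kcal/mol for the barrier in electronic energy above the complex of the two partners at ωB97M-V/def2-TZVP//B3LYP-D3(BJ)/def2-SVP in the gas phase was 8.7 kcal/mol too high.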